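`C[C@@H]1[C@@H](C(F)(F)F)[C@H:1]2[CH:8]=[N:7][C@:3]1(C)[N:9]=[N:4]2`

A methyl group sits on C3 and a hydrogen on C1, the two bridgehead carbons of the reactant in `C[C@@H]1[C@@H](C(F)(F)F)[C@H:1]2[CH:8]=[N:7][C@:3]1(C)[N:9]=[N:4]2>>C[C@@H]1[C@@H](C(F)(F)F)[CH:1]=[CH:8][N:7]=[C:3]1C.[N:4]#[N:9]`. The step drawn here, read from left to right, is a retro-Diels-Alder loss of dinitrogen from the bridged adduct of an azine and an alkene or allene. The ring carbon next to C1 bears the trifluoromethyl group, and the ring carbon next to C3 bears a second methyl group. Three bridges of two atoms each link C1 and C3 in the reactant: the carbon-nitrogen double bond C8-N7, the nitrogen-nitrogen double bond N9-N4, and the saturated pair of carbons with those two substituents. Any two of these bridges, with C1 and C3, make up a six-membered ring. Two molecules stand on the product side. One is a single six-membered ring of five carbons and one nitrogen. The other is dinitrogen, made up of N4 and N9 alone. Two bonds break: C3-N9 and N4-C1. Between atoms that are unbonded in the reactant, no bond forms. C3-N7, single in the reactant, rises to a double bond. C1-C8, also single there, rises to a double bond. C8-N7 drops to a single bond. N9-N4, double in the reactant, is the triple bond of dinitrogen. In the product ring, C3 with its methyl group belongs to the carbon-nitrogen double bond, and C1 with its hydrogen belongs to the carbon-carbon double bond. Geometries, harmonic frequencies and energies are all computed at B3LYP-D3(BJ)/def2-SVP in the gas phase; the class is one in which one molecule becomes two; both reaction energies are taken between the separate, relaxed molecules of the two sides, the reactant side's energy being taken off the product side's. The electronic reaction energy of this step, -32.1 kcal/mol, becomes -36.0 kcal/mol with zero-point energy: the correction amounts to -3.9 kcal/mol. Splitting one molecule into two turns some vibrations into free motion; each vibration holds zero-point energy even at absolute zero, and the product side carries less of that energy. Across all classes, over 8,144 computed steps in which one molecule becomes two (none larger than 24 non-hydrogen atoms), the median of the corrections is -3.8 kcal/mol and four in five fall between -5.0 kcal/mol and -2.4 kcal/mol; a step of an unknown class can go by this: take 3.8 kcal/mol off its electronic reaction energy, give or take 1.4 kcal/mol. In this class by itself 538 steps are counted: a median correction of -4.1 kcal/mol, with four in five from -4.4 kcal/mol to -3.8 kcal/mol; this step's own correction lies inside that range. The reaction energy with zero-point energy of a further step of this class is estimated by its electronic reaction energy less 4.1 kcal/mol, the margin being 0.3 kcal/mol (how far that range reaches from its median); a margin here is on the correction alone, not on the reaction energy's own accuracy. On this step, by the count of molecules alone, -32.1 kcal/mol less 3.8 kcal/mol gives -35.9 kcal/mol, 0.1 kcal/mol from the computed -36.0 kcal/mol: inside the count's margin of 1.4 kcal/mol. With the class's median instead, -32.1 kcal/mol less 4.1 kcal/mol makes -36.2 kcal/mol, 0.2 kcal/mol away from the computed -36.0 kcal/mol, inside the class's margin of 0.3 kcal/mol; on this step the rule by the count of molecules is the closer of the two.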